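Take the ring of five atoms in which the bonds change, as the reaction draws it: `C[C:5]#[N+:8][O-:1].CC(C)N(C)[C:7]#[N:2]>>CC(C)N(C)[c:7]1[o:1][n:8][c:5](C)[n:2]1`. As drawn, from left to right, this step is a 1,3-dipolar cycloaddition of a nitrile oxide to a nitrile. What has to be known before any claim is made? To begin with, what the drawing itself settles. In `C[C:5]#[N+:8][O-:1]` the chain C5, N8, O1 carries a formal plus charge on N8 and a formal minus charge on O1, and a methyl group stands on C5. In `CC(C)N(C)[C:7]#[N:2]` the cyano group is C7 and N2, and C7 is bound to a nitrogen that bears a methyl group and an isopropyl group. Two bonds form: C5-N2 and O1-C7. The ring runs C7, O1, N8, C5, N2 and back to C7, with the methyl group on C5 and the substituted nitrogen on C7.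

The drawing leaves the energy open. How high does the saddle point lie? And when someone quotes "the barrier", what exactly is being quoted: which energy, counted from which zero, computed how? A number needs those answers attached. The convention comes here: the level is ωB97M-V/def2-TZVP//B3LYP-D3(BJ)/def2-SVP in the gas phase and the energies are given in electronic energy, unless something else is named; a barrier is counted from the separated molecules. On those terms the calculation assigns the step a barrier in electronic energy above the separated molecules at ωB97M-V/def2-TZVP//B3LYP-D3(BJ)/def2-SVP in the gas phase that comes to 11.9 kcal/mol.

Does that figure belong to the saddle point alone, or also to the method that produced it? The structures can stay fixed while the energy is evaluated anew, and that is the comparison to make: on the geometries optimised at B3LYP-D3(BJ)/def2-SVP, the saddle point's and those of the minima on both sides, the barrier in electronic energy above the separated molecules in the gas phase comes to 8.4 kcal/mol at B3LYP-D3(BJ)/def2-SVP, 14.8 kcal/mol at M06-2X/def2-TZVP, 8.7 kcal/mol at PBE0-D3(BJ)/def2-SVP and 11.9 kcal/mol at ωB97M-V/def2-TZVP. How large is each gap, measured from the first of these figures? In electronic energy in the gas phase, the change from B3LYP-D3(BJ)/def2-SVP to M06-2X/def2-TZVP//B3LYP-D3(BJ)/def2-SVP raises the barrier, counted from the separated molecules, by 6.4 kcal/mol. One more comparison remains: in electronic energy in the gas phase, the change from B3LYP-D3(BJ)/def2-SVP to PBE0-D3(BJ)/def2-SVP//B3LYP-D3(BJ)/def2-SVP moves the barrier, counted from the separated molecules, by 0.3 kcal/mol, which counts as about the same.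

One question is left: where does the step lead once the ring has closed? The step has a reaction energy in electronic energy between the minima at the two ends of the path at ωB97M-V/def2-TZVP//B3LYP-D3(BJ)/def2-SVP in the gas phase that comes to -59.4 kcal/mol. The same path also has a reaction energy in electronic energy between the minima at the two ends of the path at B3LYP-D3(BJ)/def2-SVP in the gas phase that comes to -53.4 kcal/mol.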